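`CC(=O)[C:8]#[N+:1][N-:4]C.CCO[C:9](C)=[CH2:3]`

The bonds to make are C8-C9 and N4-C3, in `CC(=O)[C:8]#[N+:1][N-:4]C.CCO[C:9](C)=[CH2:3]>>CCO[C@:9]1(C)[C:8](C(C)=O)=[N:1][N:4](C)[CH2:3]1`. The step drawn here, read from left to right, is a 1,3-dipolar cycloaddition of a nitrile imine to an alkene. In the nitrile imine, C8 carries the acetyl group and is tied to N1 by a triple bond; N1 carries the formal plus charge, and N4, next to it, carries the formal minus charge and a methyl group. In the alkene, C9 carries an ethoxy group and a methyl group and is tied by a double bond to C3, a methylene end. C9-C3 drops to a single bond, and C8-N1 is drawn triple on the left and double on the right.

Across the arrow, C8 joins C9 and N4 joins C3, so the chain of C8, N1 and N4 closes on the pair C9 and C3. The drawn product has a five-membered ring, running C8, N1, N4, C3, C9. C9 there holds four different groups: the ethoxy group, the methyl group, C8 and C3. C8 keeps its acetyl group and N4 its methyl group. The formal charges on N1 and N4 are gone in the product.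

What a chemist wants next is the cost of making those two bonds, and how the atoms stand along the way. To be clear on the numbers, what follows is electronic energy at B3LYP-D3(BJ)/def2-SVP in the gas phase, with each barrier counted from the complex of the two partners, wherever nothing else is named. And when bonds are weighed, by bond order is meant the Wiberg bond order in the IAO basis.

Watch C8-C9 and N4-C3 on the way up. 25% into the stretch of the path in which the bonds change, the electronic energy at B3LYP-D3(BJ)/def2-SVP in the gas phase stands at 17.0 kcal/mol above the complex of the two partners; C8-C9 is 2.51 Å long (bond order 0.17), N4-C3 is 2.38 Å long (0.19).

Where on the path does the transition state stand? 31% of the stretch of the path in which the bonds change lies before the transition state.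

How high is that pass? The calculation gives a barrier that comes to 17.3 kcal/mol above the complex of the two partners, in electronic energy at B3LYP-D3(BJ)/def2-SVP in the gas phase. Beside it stands a barrier that comes to 20.0 kcal/mol above the complex of the two partners, in electronic energy at ωB97M-V/def2-TZVP//B3LYP-D3(BJ)/def2-SVP in the gas phase.

How far have the two new bonds come at that point? At the transition state the two forming bonds stand, on average, at 24% of their change in bond order; under 40% counts as early and over 60% as late, so it is early; the per cent of the stretch measures something else, the place on the way. Along the path the bonds change in one stage.

Now back to C8-C9 and N4-C3, past the top. 98% into the stretch of the path in which the bonds change, the electronic energy at B3LYP-D3(BJ)/def2-SVP in the gas phase stands at 35.9 kcal/mol below the complex of the two partners; C8-C9 is 1.72 Å long (bond order 0.87), N4-C3 is 1.55 Å long (0.94). The path goes on beyond the point at 98% of that stretch: the energy there is still 18.0 kcal/mol above the minimum at the product end of the path. The calculation reports a reaction energy of -53.9 kcal/mol between the minima at the two ends of the path, in electronic energy at B3LYP-D3(BJ)/def2-SVP in the gas phase.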